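Read as drawn, the ring of `O=c1o[cH:5][cH:1][cH:6][c:4]1F` has six atoms and carries a fluorine on C4, and C4 is bonded to the carbonyl carbon. C5 bears a hydrogen and is bonded to the ring oxygen. C1 and C6 lie between these two carbons, each with one hydrogen. The partner `[CH:3]#[C:8]Br` has bromine on C8 and hydrogen on C3. The step as drawn is `O=c1o[cH:5][cH:1][cH:6][c:4]1F.Br[C:8]#[CH:3]>>O=C1O[C@@H:5]2[CH:1]=[CH:6][C@@:4]1(F)[CH:3]=[C:8]2Br`. Two bonds form, C4-C3 and C5-C8, and none is marked as breaking. The product as drawn has a double bond between C1 and C6 and another between C3 and C8, and it keeps the fluorine on C4 and the bromine on C8.

The step drawn here, read from left to right, is a Diels-Alder reaction of a 2-pyrone with an alkyne.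

From these structures the forecaster reasoned that the two ends of the ring would differ. It mistook C5 for the nucleophilic end, supposing that the ring oxygen would push electron density onto it, though that oxygen in fact donates to C1 and C4. It expected C4 to be the electron-poorer end, given its fluorine and its bond to the carbonyl carbon, but for the π system this too is mistaken: the carbonyl makes the far end, C5, the electrophilic one. On the alkyne, C8 should be the less electrophilic carbon and its bromine should encumber it, while C3 should approach freely. The forecaster concluded that C4-C3 would change before C5-C8. It thought that both bonds would form over a single saddle, so that the path should run in one stage. The forecaster expected the transition state to be central. For the barrier it reasoned that the ring would have to lose its planarity and that an alkyne would be a poor partner.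

From here on, barriers are counted from the complex of the two partners; unless something else is named they are given in electronic energy, in the gas phase, at B3LYP-D3(BJ)/def2-SVP, and the bond orders are of Wiberg's kind, in the IAO basis and the charges are IAO charges.

The pairs to watch are C4 with C3 and C5 with C8. At 26% of the stretch of the path in which the bonds change the electronic energy at B3LYP-D3(BJ)/def2-SVP in the gas phase is 20.5 kcal/mol above the complex of the two partners, with C4-C3 at 2.37 Å (bond order 0.16), C5-C8 at 2.38 Å (0.18).

Where does the transition state lie? The transition state lies at 38% of the stretch of the path in which the bonds change. The blind forecast that the transition state would be central does not hold: the two forming bonds have made 31% of their change in bond order at the transition state, on average: by that measure (under 40% early, over 60% late) it is early; where it lies on the way, in per cent of the stretch, is another measure.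

How high is the saddle? The calculation arrives at a barrier of 25.4 kcal/mol in electronic energy above the complex of the two partners at ωB97M-V/def2-TZVP//B3LYP-D3(BJ)/def2-SVP in the gas phase. On the path itself the climb comes to a barrier of 22.5 kcal/mol in electronic energy above the complex of the two partners at B3LYP-D3(BJ)/def2-SVP in the gas phase. The blind forecast of 26.0 kcal/mol for the barrier in electronic energy above the complex of the two partners at B3LYP-D3(BJ)/def2-SVP in the gas phase lies 3.5 kcal/mol over the calculated value.

Do C4-C3 and C5-C8 change together or one after the other? C5-C8 and C4-C3 are about equally far along at the transition state. Along the path, C4-C3 is half changed at 53% of the stretch of the path in which the bonds change, and C5-C8 is half changed at 49% of that stretch. As for the sequence, the blind forecast that C4-C3 would change before C5-C8 along the path stays open: the calculation does not settle it. The forecast that the path would run in one stage holds: the path runs in one stage.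

The same two bonds, C4-C3 and C5-C8, come up once more. At 98% of the stretch of the path in which the bonds change the electronic energy at B3LYP-D3(BJ)/def2-SVP in the gas phase is 23.6 kcal/mol below the complex of the two partners, with C4-C3 at 1.70 Å (bond order 0.87), C5-C8 at 1.56 Å (0.96).

At 98% of that stretch the path is not yet at its end: the energy there lies 13.2 kcal/mol above the minimum at the product end of the path. The step carries a reaction energy of -36.8 kcal/mol in electronic energy between the minima at the two ends of the path at B3LYP-D3(BJ)/def2-SVP in the gas phase.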